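The diene `[CH2:5]=[CH:6]/[CH:3]=[CH:2]/C` carries a methyl group on C2, while its other end, C5, is an unsubstituted methylene carbon. In the alkene `CO/[CH:4]=[CH:7]/C#N`, C4 bears a methoxy group and C7 bears a cyano group. With labels the whole step is `C/[CH:2]=[CH:3]/[CH:6]=[CH2:5].CO/[CH:4]=[CH:7]/C#N>>CO[C@@H:4]1[C@@H:2](C)[CH:3]=[CH:6][CH2:5][C@H:7]1C#N`.

Which bonds must change? In the product C5 is joined to C7 and C2 to C4, so C5-C7 forms and C2-C4 forms. C5-C6 drops to a single bond, and so do C3-C2 and C7-C4, whereas C6-C3 rises to a double bond. The product as drawn is a cyclohexene in which the methyl-bearing carbon stands next to the methoxy-bearing carbon, and the cyano-bearing carbon next to the former methylene end.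

What does the saddle point look like? In the optimised structure the reacting atoms form a ring of six atoms, and the approach is endo.

How are the energies counted? A convention comes before any of them: unless something else is named, an energy here is an electronic energy at B3LYP-D3(BJ)/def2-SVP in the gas phase, and a barrier is counted from the separated molecules. All structures, the saddle point and the minima alike, were optimised at that level, and every other level named below is a single point on them.

How high is the barrier, and what comes back once the ring is closed? At the geometries' own level the calculation finds a barrier of 21.0 kcal/mol in electronic energy above the separated molecules at B3LYP-D3(BJ)/def2-SVP in the gas phase. The accompanying energy change is a reaction energy of -36.4 kcal/mol in electronic energy between the separate, relaxed molecules of the two sides at B3LYP-D3(BJ)/def2-SVP in the gas phase.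

What does the other basis set give? The single points yield a barrier of 20.6 kcal/mol in electronic energy above the separated molecules at B3LYP-D3(BJ)/6-31G(d)//B3LYP-D3(BJ)/def2-SVP in the gas phase. As for the shift, in electronic energy in the gas phase, the change from B3LYP-D3(BJ)/def2-SVP to B3LYP-D3(BJ)/6-31G(d)//B3LYP-D3(BJ)/def2-SVP moves the barrier, counted from the separated molecules, by 0.3 kcal/mol, which counts as about the same. For the two sides of the step, this level has a reaction energy of -36.8 kcal/mol in electronic energy between the separate, relaxed molecules of the two sides at B3LYP-D3(BJ)/6-31G(d)//B3LYP-D3(BJ)/def2-SVP in the gas phase.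

What does the next level give? Here the saddle point stands at a barrier of 28.5 kcal/mol in electronic energy above the separated molecules at ωB97X-D/def2-TZVP//B3LYP-D3(BJ)/def2-SVP in the gas phase. Against the geometries' own level, in electronic energy in the gas phase, the change from B3LYP-D3(BJ)/def2-SVP to ωB97X-D/def2-TZVP//B3LYP-D3(BJ)/def2-SVP raises the barrier, counted from the separated molecules, by 7.5 kcal/mol. Closing the ring comes out as a reaction energy of -38.0 kcal/mol in electronic energy between the separate, relaxed molecules of the two sides at ωB97X-D/def2-TZVP//B3LYP-D3(BJ)/def2-SVP in the gas phase.

And the remaining level? The computed result is a barrier of 27.0 kcal/mol in electronic energy above the separated molecules at ωB97M-V/def2-TZVP//B3LYP-D3(BJ)/def2-SVP in the gas phase, along with a reaction energy of -40.1 kcal/mol in electronic energy between the separate, relaxed molecules of the two sides at ωB97M-V/def2-TZVP//B3LYP-D3(BJ)/def2-SVP in the gas phase. For the shift, in electronic energy in the gas phase, the change from B3LYP-D3(BJ)/def2-SVP to ωB97M-V/def2-TZVP//B3LYP-D3(BJ)/def2-SVP raises the barrier, counted from the separated molecules, by 6.0 kcal/mol.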